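The forecaster's first thought on seeing `CC(C)(C)O[C@@:1](Oc1ccccc1)([N@H+:9](Cc1cccnc1)[C@H]1C[C@@H](O)[C@H](O)[C@@H](O)[C@H]1O)[O-:7].c1c[nH:6][c:10](cc1)=[O:11]>>c1ncccc1C[N:9]([C@H]1C[C@@H](O)[C@H](O)[C@@H](O)[C@H]1O)[C@@:1](Oc1ccccc1)([OH:7])OC(C)(C)C.c1cc[n:6][c:10](c1)[OH:11]` was that charges separated on atoms bonded to the same carbon should be very costly. We read the drawing slowly at the board. In the substrate, C1 carries a tert-butoxy group, a phenoxy group, the negatively charged O7 and the positively charged N9, and H9 sits on N9. In the pyridone, H6 sits on N6, and O11 is the carbonyl oxygen on C10. In the products, the former H6 sits on O7 and the former H9 sits on O11. So O7-H6 and H9-O11 form, while N9-H9 and N6-H6 break.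

As drawn, the step is a proton relay by way of 2-pyridone that turns a zwitterionic tetrahedral adduct into the neutral form.

The forecaster reasoned that the substrate should be a high-lying, shallow minimum. It reasoned that neutralising the substrate should release much energy even after paying for the hydroxypyridine product. The forecaster argued that a strongly downhill step should have an early, low barrier. It expected little heavy-atom reorganisation in the cyclic arrangement. It thought that loss of zero-point energy in the two stretching modes should erase much of the electronic barrier. It assumed that the ordered reactants should change little in entropy.

For the two new bonds, the forecaster reasoned that O7 should be by far the strongest base present. It judged that the ring hydrogen of the pyridone should be fairly acidic. It pictured H6 as roughly shared at the saddle point and leaning towards O7. It argued that O11 should become basic only once H6 had left. It therefore expected H9 to sit mainly on N9 with a compressed contact to O11.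

Now we turn to the calculation.

Behind both energies and geometries stands a neural network potential, OrbMol v2.

Throughout, barriers count from the starting minimum, as gas-phase free energy (Grimme's treatment of low modes, 298 K, 1 atm), unless noted; at the reactant end the molecules lie together as a single complex.

The calculation gives a barrier of 4.2 kcal/mol. The blind forecast of 3.0 kcal/mol for the barrier ended up 1.2 kcal/mol too low. The balance of the step is a 1.5 kcal/mol reaction energy between the path's two minima, with the products still together as one complex. At this level and between these minima the step is slightly uphill, so the guess that it would release much energy did not hold. The barrier is that of a single initial conformer.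

Now we look at H6. On its old partner we read N6-H6 measuring 1.04 Å in the path's first minimum and N6-H6 measuring 1.19 Å at the transition state. On the receiving side we see O7-H6 measuring 1.30 Å at the saddle point. The forecast of 1.20 Å for O7-H6 proved 0.10 Å too short. In the neutral adduct we find O7-H6 of length 1.00 Å at the product end.

The bond orders are Wiberg's, taken from GFN2-xTB. Around H6 the calculation gives N6-H6 with a bond order of 0.54 at the transition state and O7-H6 with a bond order of 0.33. The carbon that bears O7 shows C1-O7 with a bond order of 1.16.

We turn to H9. On N9 we read N9-H9 measuring 1.05 Å at the reactant end of the path and N9-H9 measuring 1.38 Å at the transition state. N6-H6 in the transition state, 1.19 Å, is shorter than N9-H9, 1.38 Å. The bond orders around this proton are N9-H9 with a bond order of 0.32 in the transition state and H9-O11 with a bond order of 0.54. In the pyridone ring we note O11-C10 with a bond order of 1.29. The hydroxypyridine has H9-O11 at 1.00 Å at the path's end. The remaining distance is H9-O11 measuring 1.14 Å at the saddle point. The forecast of 1.45 Å for H9-O11 ended up 0.31 Å too long. The potential was trained to match ωB97M-V in def2-TZVPD. The energy of the saddle point was lowered by three tenths of a kcal/mol, a correction fitted to DFT on similar steps.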